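What is the barrier of the step `c1(nc2c([c:1]([O-:5])n1)nc(n2[C@@H]1c2c(CCC1)ccc(c2)OC)Br)N.[CH3:6][Br:2]>>n1c(Br)n(c2nc(N)n[c:1](c12)[O:5][CH3:6])[C@@H]1c2cc(ccc2CCC1)OC.[Br-:2]`?

O5-C6 forms and C6-Br2 breaks: these are the two bonds drawn as made and lost. O5 bears the formal negative charge of the substrate and sits on C1, a carbon of a six-membered ring fused to a five-membered ring. That five-membered ring carries a bromine of its own, which appears unchanged in the product, and the amino group on the six-membered ring stays as well. C6 is the methyl carbon of the bromomethane; in the products it is bonded to O5, and Br2 stands alone as bromide with the negative charge. The change drawn is a displacement of halide from an alkyl halide by an aryloxide.

Three questions are open. How high is the saddle point? What becomes of that height when the kind of energy changes? From where is the height counted, given two partners?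

The answer needs a convention: values are gas-phase electronic energy, measured from the separated molecules, if nothing else is said. The source of both energies and geometries is OrbMol v2 (a neural network potential). The step has a barrier of 3.2 kcal/mol, in electronic energy, above the separated molecules. The path began from one initial conformer.

Now the kind of energy changes, from bare electronic energy to free energy. The treatment of low modes after Grimme gives each vibration an entropy between that of a harmonic oscillator and that of a free rotor, closer to the rotor the softer the vibration, while zero-point energy and enthalpy stay harmonic. The step then shows a barrier of 15.3 kcal/mol, in free energy (Grimme's treatment of low modes, 1 atm and 298 K), above the separate molecules. Free energy in place of electronic energy lifts the barrier from the isolated molecules by 12.1 kcal/mol.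

Now the count itself. The two partners can be taken apart or as the pair they form on the reactant side. What number belongs to that pair? The calculation places the saddle point at a barrier of 13.9 kcal/mol, in electronic energy, above the complex of both partners. From the complex of both partners the electronic barrier is 10.7 kcal/mol higher than from the separated molecules. Beside it stands a barrier of 15.4 kcal/mol, in free energy, above the partners' complex. The potential was fitted to ωB97M-V with def2-TZVPD.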